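Read the groups off the drawing first. One molecule is `CC[C:9]#[N+:3][N-:8]C`: an ethyl group sits on C9, a methyl group sits on N8, and N3 stands between those two atoms with no group of its own. C9-N3 is drawn as a triple bond. Formal charges as drawn: plus on N3, minus on N8. The other molecule is `C[C:1](c1cccs1)=[O:5]`: C1 is the carbonyl carbon, carrying a methyl group and a thiophene ring joined through the ring carbon next to sulfur, and O5 is the carbonyl oxygen.

The drawn product is `CC[C:9]1=[N:3][N:8](C)[C@:1](C)(c2cccs2)[O:5]1`. It holds a five-membered ring, and going round that ring I meet C9, N3, N8, C1 and O5 in turn. The ethyl group stays on C9 and the methyl group stays on N8. C1 keeps its methyl group and its thiophene ring, so it carries four different neighbours and is drawn as a defined stereocentre. No formal charges are drawn on this side.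

Two bonds form: C9-O5 and N8-C1. Both run between the two molecules: C9 and N8 are the two ends of the chain C9, N3, N8, and C1 and O5 are the two atoms of the carbonyl group. N3 takes part in neither new bond. O5-C1 drops to a single bond. C9-N3 is drawn double on the product side.

The step drawn here, read from left to right, is a 1,3-dipolar cycloaddition of a nitrile imine to a carbonyl group.

Conventions for these notes. Unless the sentence names something else, read every energy as electronic energy at B3LYP-D3(BJ)/def2-SVP in the gas phase and every barrier as measured from the complex of the two partners. Bond orders are Wiberg bond orders in the IAO basis and charges are IAO charges.

Now the path from the reactant end. The atoms to watch are C9 with O5 and N8 with C1: at 2% of the stretch of the path in which the bonds change, the electronic energy at B3LYP-D3(BJ)/def2-SVP in the gas phase is 6.4 kcal/mol above the complex of the two partners, with C9-O5 at 2.61 Å (bond order 0.03), N8-C1 at 2.56 Å (0.08).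

Where does the transition state lie? The transition state comes at 45% of the stretch of the path in which the bonds change.

How high is that saddle point? The climb comes out as a barrier of 11.7 kcal/mol at B3LYP-D3(BJ)/def2-SVP in the gas phase, in electronic energy, above the complex of the two partners. Next to it stands a barrier of 11.6 kcal/mol at ωB97M-V/def2-TZVP//B3LYP-D3(BJ)/def2-SVP in the gas phase, in electronic energy, above the complex of the two partners.

How far have the two forming bonds changed at the transition state? At the transition state the two forming bonds stand, on average, at 27% of their change in bond order; under 40% counts as early and over 60% as late, so it is early; the per cent of the stretch measures something else, the place on the way. Along the path the bonds change in one stage.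

Back to the same atoms, C9 with O5 and N8 with C1: at 77% of the stretch of the path in which the bonds change, the electronic energy at B3LYP-D3(BJ)/def2-SVP in the gas phase is 4.7 kcal/mol below the complex of the two partners, with C9-O5 at 1.65 Å (bond order 0.74), N8-C1 at 1.88 Å (0.66).

At 77% of that stretch the path is not yet at its end: the energy there lies 31.5 kcal/mol above the minimum at the product end of the path. The whole step carries a -36.2 kcal/mol reaction energy at B3LYP-D3(BJ)/def2-SVP in the gas phase, in electronic energy, between the minima at the two ends of the path. For steps of this kind the more reliable ωB97M-V/def2-TZVP puts the reaction energy about 8 kcal/mol lower than B3LYP-D3(BJ)/def2-SVP does, which would make it about -44 kcal/mol for this step.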